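Start with what is drawn. The first partner, `CC(=O)[N-:2][N+:5](C)=[CH2:6]`, has three atoms in a row that matter: N2, which carries a formal negative charge and sits next to an acetyl group; N5, which carries a formal positive charge and a methyl group; and C6, a plain methylene end joined to N5 by a double bond. The second partner, `CN(C)[CH:8]=[CH2:7]`, is an alkene. Its C7 is an unsubstituted methylene end, and its C8 bears one hydrogen and a dimethylamino group.

The product is `CC(=O)[N:2]1[N:5](C)[CH2:6][CH2:7][C@@H:8]1N(C)C`. It holds a five-membered ring with two nitrogens side by side. Reading the ring round, C6 is now joined to C7, and N2 is now joined to C8, so the dimethylamino group ends up on the carbon next to the acylated nitrogen. Two bonds form: C6-C7 is a new bond between the two methylene ends, and N2-C8 is a new bond between the charged nitrogen and the substituted alkene carbon. To make room for them, C6-N5 drops to a single bond, and C7-C8 drops to a single bond as well. The calculated transition state has the endo shape.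

That leaves several things open. Do the two new bonds change as a pair or in sequence? Where on the path does the top of the barrier lie? How high is it?

Two conventions are needed for what comes next. On energies, barriers are counted from the complex of the two partners; unless something else is named they are given in electronic energy, in the gas phase, at B3LYP-D3(BJ)/def2-SVP. On the bonding measures, the bond orders are of Wiberg's kind, in the IAO basis and the charges are IAO charges.

Now walk the path from the reactant end. The place to look at is the region of the energy maximum, and what matters there is the gap between the two methylene carbons set against the gap between N2 and C8. In the calculation, 25% into the stretch of the path in which the bonds change, the electronic energy at B3LYP-D3(BJ)/def2-SVP in the gas phase stands at 4.8 kcal/mol above the complex of the two partners; C6-C7 is 2.00 Å long (bond order 0.52), N2-C8 is 2.70 Å long (0.14).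

As for where the top itself lies, the transition state comes at 23% of the stretch of the path in which the bonds change.

The height of the climb is the practical question. The optimised path shows a barrier in electronic energy above the complex of the two partners at B3LYP-D3(BJ)/def2-SVP in the gas phase that comes to 4.8 kcal/mol. A single-point energy on the same geometries returns a barrier in electronic energy above the complex of the two partners at ωB97M-V/def2-TZVP//B3LYP-D3(BJ)/def2-SVP in the gas phase that comes to 9.0 kcal/mol.

Past the top, the thing to watch is the nitrogen end of the ring. How close has N2 come to C8, and what does the carbon-carbon link look like by then? Further toward the product, 76% into the stretch of the path in which the bonds change, the electronic energy at B3LYP-D3(BJ)/def2-SVP in the gas phase stands at 10.8 kcal/mol below the complex of the two partners; C6-C7 is 1.56 Å long (bond order 0.95), N2-C8 is 2.00 Å long (0.53).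

That brings back the question of sequence for the two ring-closing bonds. A useful marker for each is the place on the path where its change reaches the midpoint. For the carbon-carbon link, C6-C7 is half changed at 26% of the stretch of the path in which the bonds change; for the nitrogen-carbon link, N2-C8 is half changed at 71% of that stretch.

Is there any resting place between the two events? By the computed profile, the path has a single stage.

On the order of events the calculation is clear: along the path C6-C7 changes before N2-C8.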